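The reaction as drawn is `F/[CH:7]=[CH:2]/[CH:8]=[CH:6]\[CH:11]=[C:9](\c1ccccc1)[CH3:4]>>F[CH2:7]/[CH:2]=[CH:8]\[CH:6]=[CH:11]/[C:9](c1ccccc1)=[CH2:4]`. A fluorine atom sits on C7, at one end of a chain of alternating double and single bonds, and C7 also carries one hydrogen. At the opposite end stands the methyl carbon C4, which holds H4 and is bonded to C9. The phenyl group sits on C9, next to C4. Between C9 and C7 run C11, C6, C8 and C2, each with one hydrogen. Reading the two sides against each other, H4-C4 breaks and H4-C7 forms, so the hydrogen leaves the methyl carbon and arrives at the carbon bearing fluorine. C4-C9 rises to a double bond, C9-C11 drops to a single bond, C11-C6 rises to a double bond, C6-C8 drops to a single bond, C8-C2 rises to a double bond and C2-C7 drops to a single bond.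

As drawn, from left to right, this step is a [1,7]-sigmatropic hydrogen shift.

The saddle point of this step and the minima on both sides were optimised at B3LYP-D3(BJ)/def2-SVP, and each other level in this discussion is a single point on those geometries. How high does the saddle point stand above the reactant? How much does that number depend on the level chosen? What follows is electronic energy at B3LYP-D3(BJ)/def2-SVP in the gas phase wherever nothing else is named, with each barrier counted from the reactant at its lowest located minimum.

With the functional changed and the basis set kept, set against B3LYP-D3(BJ)/def2-SVP, PBE0-D3(BJ)/def2-SVP//B3LYP-D3(BJ)/def2-SVP lowers the barrier, counted from the reactant at its lowest located minimum, by 1.3 kcal/mol, both in electronic energy in the gas phase. Turning to a further functional on that basis set, set against B3LYP-D3(BJ)/def2-SVP, ωB97X-D/def2-SVP//B3LYP-D3(BJ)/def2-SVP raises the barrier, counted from the reactant at its lowest located minimum, by 1.6 kcal/mol, both in electronic energy in the gas phase.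

Now the barriers themselves, with the change of basis set as the last entry. The computed step has a barrier in electronic energy above the reactant at its lowest located minimum at B3LYP-D3(BJ)/def2-SVP in the gas phase that comes to 25.2 kcal/mol. Beside it stands a barrier in electronic energy above the reactant at its lowest located minimum at PBE0-D3(BJ)/def2-SVP//B3LYP-D3(BJ)/def2-SVP in the gas phase that comes to 23.8 kcal/mol. The calculation further yields a barrier in electronic energy above the reactant at its lowest located minimum at ωB97X-D/def2-SVP//B3LYP-D3(BJ)/def2-SVP in the gas phase that comes to 26.7 kcal/mol. With the basis set changed, the step has a barrier in electronic energy above the reactant at its lowest located minimum at B3LYP-D3(BJ)/6-31G(d)//B3LYP-D3(BJ)/def2-SVP in the gas phase that comes to 26.2 kcal/mol.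

What remains is the product side, placed against the reactant in the same order of levels. Read from left to right, the step carries an 8.9 kcal/mol reaction energy in electronic energy between the separate, relaxed molecules of the two sides at B3LYP-D3(BJ)/def2-SVP in the gas phase. The first single point yields a 9.6 kcal/mol reaction energy in electronic energy between the separate, relaxed molecules of the two sides at PBE0-D3(BJ)/def2-SVP//B3LYP-D3(BJ)/def2-SVP in the gas phase. The second yields a 7.7 kcal/mol reaction energy in electronic energy between the separate, relaxed molecules of the two sides at ωB97X-D/def2-SVP//B3LYP-D3(BJ)/def2-SVP in the gas phase. The third yields an 8.5 kcal/mol reaction energy in electronic energy between the separate, relaxed molecules of the two sides at B3LYP-D3(BJ)/6-31G(d)//B3LYP-D3(BJ)/def2-SVP in the gas phase.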